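`CCC(CC)[S@@H+:1][SiH2-:2]>>CCC(CC)[S:1][SiH3:2]`

`CC(C)C(C(C)C)[S@H+:1][SiH2-:2]>>CC(C)C(C(C)C)[S:1][SiH3:2]`

As drawn, from left to right, either reaction is a shift of a hydrogen from sulfur to silicon in the Lewis adduct of a silylene with a single thiol molecule, the second half of the insertion into the S-H bond, computed in the gas phase.

In both the ethyl member and the isopropyl member, the reacting core is the same. S1 carries H1 and a formal positive charge. It is bound to Si2, which carries two further hydrogens and a formal negative charge. In each reaction the S1-H1 bond breaks and the Si2-H1 bond forms, and S1 stays bound to Si2. The third atom on S1 is a carbon that bears one hydrogen and two alkyl branches. The ethyl member has two ethyl groups on that carbon, and the isopropyl member has two isopropyl groups there. This pair of branches is the one change between the members. The branches start on the carbon next to S1, the atom that gives up H1, and neither is attached to a reacting atom. Each product is neutral: S1 links the alkyl group to Si2, and Si2 bears three hydrogens, the former H1 among them.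

Either member's barrier starts from the reactant at its lowest located minimum; the kind of energy and the medium stay the same throughout: electronic energy, in the gas phase; gaps of 1.0 kcal/mol or less are left uncalled; both levels use one set of geometries, optimised at B3LYP-D3(BJ)/def2-SVP.

The ethyl member's barrier stands at 16.3 kcal/mol and the isopropyl member's at 15.0 kcal/mol at B3LYP-D3(BJ)/def2-SVP: the two lie 1.3 kcal/mol apart, and the isopropyl member has the lower barrier.

For the ethyl member the barrier at ωB97M-V/def2-TZVP is 20.0 kcal/mol, for the isopropyl member it is 18.9 kcal/mol; the isopropyl member's is the lower by 1.1 kcal/mol.

The change from B3LYP-D3(BJ)/def2-SVP to ωB97M-V/def2-TZVP moves the ethyl member's barrier by +3.7 kcal/mol and the isopropyl member's by +3.9 kcal/mol: the gap (the isopropyl member's barrier less the ethyl member's) goes from -1.3 kcal/mol to -1.1 kcal/mol and so moves by 0.2 kcal/mol.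

Over 123 counted pairs, made of 117 reactions of this class, a single barrier moves by a median of 3.8 kcal/mol, the gap of a pair by a median of 0.5 kcal/mol, signs left aside; eight of ten gaps stay within 0.9 kcal/mol; of the 50 pairs with a called gap at B3LYP-D3(BJ)/def2-SVP the order is the same at ωB97M-V/def2-TZVP for 42, the other way round for none and too close to call for 8; the class's count takes in this pair too.

If a further pair of this class is in question, the gap at B3LYP-D3(BJ)/def2-SVP carries over to ωB97M-V/def2-TZVP as it is, within 0.9 kcal/mol in eight cases of ten; a barrier by itself moves by 3.8 kcal/mol in the median, at least twice as far as a gap (0.5 kcal/mol); these numbers are on the change of level alone, not on how true either level is.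

Here the gap moves by 0.2 kcal/mol, which is within the allowance of 0.9 kcal/mol; and the order stands: the lower barrier is the isopropyl member's at B3LYP-D3(BJ)/def2-SVP and at ωB97M-V/def2-TZVP.

How often such an estimate holds was counted on some computed cases of the class; for further cases it may hold less often.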